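The reactant `C=[C:1]([CH2:7][NH2:8])[CH2:4][C:6](=O)O` carries three groups on C1: a terminal methylene group joined by a double bond, the methylene C4 that bears the carboxyl carbon C6, and the methylene C7 that bears the amino nitrogen N8. H8 is a hydrogen on N8. The products are `C=C=C`, `C=N` and `O=CO`.

Which bonds must change to get there? N8-H8 breaks and C6-H8 forms, so the hydrogen passes from nitrogen to the carboxyl carbon. C4-C6 breaks and C7-C1 breaks, which cuts the chain into three fragments. C4-C1 rises to a double bond and C7-N8 rises to a double bond. The reacting atoms H8, N8, C7, C1, C4 and C6 form a ring of six atoms in the transition state.

What would one expect from the structures alone? The forecaster reasoned that six electrons could move around this ring with all fragments staying neutral. It reasoned that the carboxyl group should take up the hydrogen while its bond to C4 is still partly there, so that the hydrogen shift and the loosening at C6 should come at the start. The forecaster thought that the cleavage at C7 has no such help, so it should come only once allene character has built up at C1. The forecaster pictured a path through a single saddle in two stages, hydrogen shift and then the delayed rupture. The forecaster judged the reaction to be strongly uphill, so the transition state should be late. For the barrier, the forecaster assumed a value typical of thermal six-centre fragmentations that give cumulenes.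

Two conventions are needed for following the path: energies are given in electronic energy at B3LYP-D3(BJ)/def2-SVP in the gas phase, unless something else is named, and a barrier is counted from the minimum at the reactant end of the path. Further, by bond order is meant the Wiberg bond order in the IAO basis.

Where do the four sigma bonds of the ring stand close to the top of the climb? The things to look at are the place of H8 between N8 and C6 and the two carbon-carbon distances: 49% into the stretch of the path in which the bonds change, the electronic energy at B3LYP-D3(BJ)/def2-SVP in the gas phase stands at 102.3 kcal/mol above the minimum at the reactant end of the path; C6-H8 is 1.36 Å long (bond order 0.41), N8-H8 is 1.27 Å long (0.49), C7-C1 is 1.98 Å long (0.55), C4-C6 is 2.25 Å long (0.33).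

How high is the top itself? The calculation gives a 103.9 kcal/mol barrier in electronic energy above the minimum at the reactant end of the path at B3LYP-D3(BJ)/def2-SVP in the gas phase. On the same geometries the calculation gives a 113.2 kcal/mol barrier in electronic energy above the minimum at the reactant end of the path at ωB97M-V/def2-TZVP//B3LYP-D3(BJ)/def2-SVP in the gas phase. On the height: the blind forecast of 55.0 kcal/mol for the barrier in electronic energy above the minimum at the reactant end of the path at B3LYP-D3(BJ)/def2-SVP in the gas phase came out 48.9 kcal/mol too low.

Where on the path does the transition state lie? The calculation shows that the transition state comes at 54% of the stretch of the path in which the bonds change. On its position: the blind forecast that the transition state would be late holds: judged by how far the bond changes have come, the transition state is late.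

How do the paired changes compare at the saddle? For the hydrogen, N8-H8 and C6-H8 are about equally far along at the transition state. For the two carbon-carbon bonds, at the transition state, C7-C1 is less advanced than C4-C6.

Do the bonds change one by one along the path? On the sequence of hydrogen transfer and cleavage at C7: the blind forecast that N8-H8 would change before C7-C1 along the path stays open: the calculation does not settle it. On the shape of the path: the forecast that the path would run in two stages does not hold: the path runs in one stage.

What remains of the ring near the product end? The same four contacts are worth looking at again, now with the former H8 on C6 and the three fragments apart: 96% into the stretch of the path in which the bonds change, the electronic energy at B3LYP-D3(BJ)/def2-SVP in the gas phase stands at 81.3 kcal/mol above the minimum at the reactant end of the path; C6-H8 is 1.10 Å long (bond order 0.81), N8-H8 is 1.72 Å long (0.09), C7-C1 is 2.49 Å long (0.06), C4-C6 is 2.52 Å long (0.04).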